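Here is the scheme as drawn: `CC[B:1](CC)[CH2:6]/[CH:5]=[CH:7]/F>>CC[B:1](CC)[C@@H:7](F)[CH:5]=[CH2:6]`. On the left, the boron atom B1 carries two ethyl groups and a third carbon, the methylene C6. C6 is joined to C5, a carbon with one hydrogen, and C5 is joined by a double bond to C7. C7 carries one hydrogen and one fluorine, which puts the fluorine on the end of the three-carbon chain away from boron. The double bond is drawn with C6 and the fluorine on opposite sides. On the right, B1 still has its two ethyl groups, but its third carbon is now C7. C7 holds boron, fluorine, hydrogen and C5, four different groups, and the product is drawn with a defined configuration at that carbon. C5 keeps its one hydrogen and is joined by a double bond to C6, which is now a terminal methylene.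

As drawn, from left to right, this step is a 1,3-borotropic shift of an allylboron compound.

Now I go through the changes with a pencil. The bond B1-C7 forms. The bond B1-C6 breaks. C6-C5 rises to a double bond, and C5-C7 drops to a single bond. Both sides of the scheme hold the same atoms, so this is one molecule turning into an isomer of itself: nothing comes in and nothing leaves. The two ethyl groups stay on B1 from start to finish. The fluorine and the hydrogen stay on C7, and so boron and fluorine, separated by the chain on the left, share one carbon on the right. The reacting atoms are therefore B1 and the three chain carbons, with a fluorine sitting directly on C7 and two ethyl groups directly on B1. C6, the carbon that gives up boron, bears only hydrogens beside its links to B1 and C5. At the top of the path, boron is bonded in part to both C6 and C7. How far have B1-C7 and B1-C6 got at that point, and where does this step stand among others of its kind?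

At B3LYP-D3(BJ)/def2-SVP in the gas phase: electronic energies, counted from the minimum at the reactant end of the path; a bond's progress is the share made of its change in Wiberg bond order between the path's two ends. The step has a barrier of 15.7 kcal/mol and a reaction energy of +2.5 kcal/mol. The saddle point in numbers: B1-C7 1.73 Å (bond order 0.66) and B1-C6 1.90 Å (bond order 0.53). On the mean the two forming and breaking bonds have come 58% of their way at the saddle point; the 155 steps of its class computed alike show a median of 54%, eight of ten between 50% and 59%: this step lies at the upper edge of that span, within a point of its end. Of these steps the half with a reaction energy of +4.5 kcal/mol or under has its saddle points at a median of 53%, the other half at 54%: within a point of each other: in this class the two halves do not part; this step is of the less uphill half. Beside two other classes computed alike, from the most downhill on, each with its median reaction energy and the median of how far the bonds have come at its saddle points: 163 steps of the kind a 1,3-dipolar cycloaddition of a nitrile imine to an alkyne: -107.9 kcal/mol, 15%; 72 steps of the kind a 1,3-dipolar cycloaddition of a nitrone to an imine: -11.8 kcal/mol, 44%; this step's own class, 155 steps: +4.5 kcal/mol, 54%. In this step's class the bonds have come within 5 points of the class's median in eight of ten or more of the steps: so much to allow for on a next step of the class.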